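Two bonds have to be made in `O=[C:4]=[CH:7]F.FC[CH:9]=[O:5]>>O=[C:4]1[C@H:7](F)[C@H:9](CF)[O:5]1`: C7-C9 forms between the two molecules, and so does C4-O5. Of the bonds already present, C7-C4 drops to a single bond, and C9-O5 drops to a single bond. The step drawn here, read from left to right, is a [2+2] cycloaddition of a ketene with a carbonyl compound to a beta-lactone.

As drawn, the step breaks no bond outright, and each reacting atom stays attached to its old neighbour. The left-hand species, `O=[C:4]=[CH:7]F`, is fluoroketene. Its C4 is the central carbon of the cumulated unit: it carries the terminal oxygen by a double bond, is joined to C7 by another double bond, and has no further substituent. C7 carries one fluorine and one hydrogen, so a fluorine stands directly on a reacting atom. The other species, `[O:5]=[CH:9]CF`, is fluoroacetaldehyde. Its carbonyl carbon is C9 and its carbonyl oxygen is O5. C9 carries one hydrogen and a fluoromethyl group, so this molecule's fluorine stands one carbon removed from the reacting atom. O5 carries nothing beyond its link to C9.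

The drawn product, `O=[C:4]1[O:5][C@@H:9](CF)[C@H:7]1F`, holds a four-membered ring. Its connections run from C4 to C7, on to C9, to O5 and back to C4. Read across the two reactants, C4 pairs with O5 and C7 pairs with C9, which places the fluorine-bearing C7 next to the C9 that bears the fluoromethyl group. C4 keeps its terminal oxygen as a carbonyl group, and O5 becomes the ring oxygen of the ester. C7 keeps its fluorine and hydrogen, C9 keeps its hydrogen and fluoromethyl group, and both of these ring carbons are drawn with a defined configuration.

These drawings give the end points of the change at each of the four bonds. They say nothing about how the four changes stand relative to one another between those end points. In the calculation a path was followed from the saddle point down to both ends, and each of the four bonds can be read along it.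

A bond's progress is the share made of its change in Wiberg bond order from end to end of the path; the energies, electronic, in the gas phase, at B3LYP-D3(BJ)/def2-SVP, count from the complex of the two partners. The barrier comes to 16.1 kcal/mol, the reaction energy to -38.1 kcal/mol. The saddle point has C7-C9 at 2.31 Å (bond order 0.25) and C4-O5 at 1.92 Å (bond order 0.32). At the saddle point the two forming bonds have come 28% of their way on the mean; its class, 342 steps computed alike, has a median of 34%, with eight of ten from 29% to 41%: this step lies at the lower edge of that span. Cut in two at their median reaction energy, -30.7 kcal/mol, these steps part so: the more downhill half has its saddle points at a median of 32%, the other half at 36%: in this class the two halves do not part clearly; this step is of the more downhill half. Three classes, computed alike and ordered by their median reaction energies, each with that median and, behind it, the median of how far the bonds have come at its saddle points: a loss of carbon dioxide from a dioxazolone to an isocyanate (the Lossen type), 65 steps: -46.0 kcal/mol, 45%; this step's class, 342 steps: -30.7 kcal/mol, 34%; a 1,3-dipolar cycloaddition of nitrous oxide to an alkene, 71 steps: +0.9 kcal/mol, 42%. At the more reliable ωB97M-V/def2-TZVP the median reaction energy for the 1,3-dipolar cycloaddition of nitrous oxide to an alkene would be about -5 kcal/mol in place of +0.9 kcal/mol, so over half of the steps counted for it are downhill, not uphill.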